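Let us begin with what stands on the board. One partner is `[H]/[N:8]=[CH:6]/C`: an imine whose carbon C6 carries a methyl group and a hydrogen, and whose nitrogen N8 carries a hydrogen. The other partner is `[H]/N=C\[CH:4]=O`: an aldehyde whose carbonyl carbon C4 bears the hydrogen H4 and is joined on its other side to the carbon of a second imine group. The product is `[H]/N=C\[C:4](=O)[NH:8][CH2:6]C`. There N8 is bonded to C4, the former H4 sits on C6, and the carbonyl oxygen and the second imine group stand where they stood.

We read the bond changes off the two sides. N8-C4 forms. C6-H4 forms. C4-H4 breaks. C6-N8 drops to a single bond. The reacting atoms C4, H4, C6 and N8 make a ring of four atoms at the transition state.

What would one say from the drawings alone? The forecaster reasoned that a transfer through four centres should be costly, well beyond a simple addition of a nucleophile. It thought that the imine group next to C4 would make this carbon more electrophilic, and it mistakenly thought that the methyl group on C6 would help that carbon to accept the hydride; in fact a methyl group is an electron donor and makes an imine carbon less electrophilic. The forecaster judged the imine nitrogen N8 to be only a middling nucleophile. On timing, the forecaster pictured N8 leaning onto C4 and pyramidalising it at the start. It expected H4 to slide across to C6 only once C4 had gained tetrahedral character, so that the breaking of C4-H4 would come behind the making of N8-C4. The forecaster concluded that the saddle point should be central on the path. It expected a single saddle with two distinguishable stages of bond change.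

Now we walk the path, and two conventions come first. For the energies, barriers are counted from the complex of the two partners; unless something else is named they are given in electronic energy, in the gas phase, at B3LYP-D3(BJ)/def2-SVP. For the bonds, by bond order is meant the Wiberg bond order in the IAO basis.

We stop on the reactant side and look at the ring: how long is the contact between N8 and C4, and how does H4 stand between its two carbons? 25% into the stretch of the path in which the bonds change, the electronic energy at B3LYP-D3(BJ)/def2-SVP in the gas phase stands at 48.4 kcal/mol above the complex of the two partners; C6-H4 is 1.76 Å long (bond order 0.10), N8-C4 is 1.84 Å long (0.38), C4-H4 is 1.18 Å long (0.73).

Next we ask where the top of the profile sits. The transition state lies at 35% of the stretch of the path in which the bonds change. On that position, the blind forecast that the transition state would be central does not hold: judged by how far the bond changes have come, the transition state is early.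

How high is the top? The profile itself has a barrier of 54.1 kcal/mol in electronic energy above the complex of the two partners at B3LYP-D3(BJ)/def2-SVP in the gas phase. A single-point energy on the same geometry yields a barrier of 55.1 kcal/mol in electronic energy above the complex of the two partners at ωB97M-V/def2-TZVP//B3LYP-D3(BJ)/def2-SVP in the gas phase. As for the height, the blind forecast of 40.0 kcal/mol for the barrier in electronic energy above the complex of the two partners at B3LYP-D3(BJ)/def2-SVP in the gas phase came out 14.1 kcal/mol too low.

Then the sequence of the changes, one bond at a time. C4-H4 reaches half of its change at 37% of the stretch of the path in which the bonds change. N8-C4 reaches half of its change at 39% of that stretch. The blind forecast that N8-C4 would change before C4-H4 along the path does not hold: along the path C4-H4 and N8-C4 change together. For the two new bonds, along the path N8-C4 and C6-H4 change together.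

That leaves the shape of the path as a whole. The blind forecast that the path would run in two stages does not hold: the path runs in one stage.

Finally we stop on the product side and look at the same three contacts, with H4 now at C6. 75% into the stretch of the path in which the bonds change, the electronic energy at B3LYP-D3(BJ)/def2-SVP in the gas phase stands at 2.3 kcal/mol above the complex of the two partners; C6-H4 is 1.10 Å long (bond order 0.91), N8-C4 is 1.45 Å long (0.99), C4-H4 is 1.97 Å long (0.02).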